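The forecaster thought of a six-membered ring on seeing this drawing: `COC(OC)[C:5](=[C:4]=[O:9])[C:10](C)=[O:3].CO[C:6]#[CH:2]>>COC(OC)[c:5]1[c:4](=[O:9])[c:6](OC)[cH:2][o:3][c:10]1C`.

As drawn, from left to right, this step is a [4+2] cycloaddition of an alpha-oxoketene with an alkyne to a 4H-pyran-4-one.

Partner A is `COC(OC)[C:5](=[C:4]=[O:9])[C:10](C)=[O:3]`, which bears O3, C4, C5, O9 and C10, and partner B is `[CH:2]#[C:6]OC`, which bears C2 and C6.

Follow the labels with me, and you can read the rest off the drawing yourself. O3 is the acetyl oxygen on C10, and C10 also carries a methyl group. C10 is joined to C5, and C5 carries a carbon with two methoxy groups. C5 is joined in turn to C4, the central ketene carbon, which is double-bonded to O9. In partner B, C6 carries the methoxy group and C2 is the terminal carbon with its hydrogen. Which bonds must form? O3-C2 and C4-C6, and these two close the ring.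

What would somebody reason from this alone? The forecaster reasoned that the ketene carbon C4 should be strongly electrophilic. The forecaster thought that the methoxy group should polarize the alkyne, with the larger electron density on C2 and partial positive character on C6. The forecaster concluded that this pairing would be somewhat mismatched. Moderate asynchrony should follow from that mismatch. C4 should pull the carbon-carbon bond ahead, and the carbon-oxygen bond should stay at a longer distance. And the transition state as a whole? The forecaster expected it to be central with respect to the forming bonds. How high should the climb be? The forecaster reasoned that a highly reactive ketene would keep the electronic barrier modest. The forecaster argued that the entropy cost of joining two molecules would raise the free energy barrier considerably. The mismatch should add somewhat to that.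

Now to the calculation, and to the new carbon-carbon contact. There you find a C4-C6 distance of 2.08 Å at the transition state. The forecast of 2.15 Å for C4-C6 came out 0.07 Å too long, which counts as a hit. On the oxygen side the optimised structure has an O3-C2 distance of 2.15 Å. The forecast of 2.35 Å for O3-C2 came out 0.20 Å too long. For scale, you can set beside these a C4-C6 distance of 1.49 Å at the product end of the path and an O3-C2 distance of 1.36 Å.

By bond order is meant the Wiberg bond order in the IAO basis, by charge the IAO charge, at B3LYP-D3(BJ)/def2-SVP. With that said, how far have the two new bonds come? The bond order of O3-C2 at the transition state, 0.22, is smaller than that of C4-C6, 0.32. O3-C2 has covered 21% of the way to its product bond order at the transition state, and C4-C6 has covered 32% of the way to its product bond order. What about the bonds already present? Partner A shows a C10-C5 bond order of 1.22, an O3-C10 bond order of 1.58 and a C5-C4 bond order of 1.36. In partner B you see a C2-C6 bond order of 2.31. What of the charge? Partner B has given up 0.11 e of charge at the transition state, and partner A has taken up 0.11 e of charge at the transition state. Between the frontier orbitals, the gap from the HOMO of partner B to the LUMO of partner A at B3LYP-D3(BJ)/def2-SVP, 5.3 eV, is smaller than the gap from the HOMO of partner A to the LUMO of partner B at B3LYP-D3(BJ)/def2-SVP, 8.2 eV.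

Now the look of the whole transition state. On average the two forming bonds stand at 27% of their change in bond order at the transition state, with a synchronicity of 0.81 at the transition state. Along the path the bonds change in one stage. The blind forecast that the transition state would be central does not hold: this is an early transition state.

Time for energies, and you need the convention. Energies are given in free energy (harmonic, 1 M) at M06-2X/def2-TZVP//B3LYP-D3(BJ)/def2-SVP in the gas phase, unless something else is named, and a barrier is counted from the separated molecules. What does it cost to bring the partners into this geometry? The electronic distortion energy of partner A at B3LYP-D3(BJ)/def2-SVP in the gas phase, 15.8 kcal/mol, is larger than that of partner B, 12.5 kcal/mol. Against that stands an electronic interaction energy of -8.5 kcal/mol between the two distorted partners at the transition state at B3LYP-D3(BJ)/def2-SVP in the gas phase. The step as drawn comes with a -42.4 kcal/mol reaction energy in free energy (harmonic, 1 M) between the separate, relaxed molecules of the two sides at M06-2X/def2-TZVP//B3LYP-D3(BJ)/def2-SVP in the gas phase. And the climb itself? Begin with a barrier of 19.9 kcal/mol in electronic energy above the separated molecules at B3LYP-D3(BJ)/def2-SVP in the gas phase. For free energy, the barrier in free energy (harmonic, 1 M) above the separated molecules in the gas phase, always with the saddle point and the minima on both sides as optimised at B3LYP-D3(BJ)/def2-SVP, comes to 31.3 kcal/mol at B3LYP-D3(BJ)/def2-SVP, 35.0 kcal/mol at B3LYP-D3(BJ)/def2-TZVP, 39.4 kcal/mol at M06-2X/6-311+G(d,p), 35.9 kcal/mol at M06-2X/6-31G(d) and 40.5 kcal/mol at M06-2X/def2-TZVP. The blind forecast of 25.0 kcal/mol for the barrier in free energy (harmonic, 1 M) above the separated molecules at M06-2X/def2-TZVP//B3LYP-D3(BJ)/def2-SVP in the gas phase came out 15.5 kcal/mol too low.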